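In `[CH:2]#[CH:5].FC(F)[S:1][OH:3]>>FC(F)[S@@:1]([CH:5]=[CH2:2])=[O:3]`, the bonds to be made are C2-H3 and C5-S1 and the bond to be broken is O3-H3: the hydrogen H3 leaves O3 for C2, and S1 attaches to C5. The carbon partner is ethyne, whose two carbons, C2 and C5, are joined by a triple bond and carry one hydrogen each, with no other group on either. The second partner is a sulfenic acid. Its sulfur S1 is bonded to the hydroxyl oxygen O3 and to the carbon of a difluoromethyl group, whose two fluorines stand next to the reacting sulfur. C2-C5 drops to a double bond. What is new in the product is a vinyl group on sulfur: C5 now bears S1 and one hydrogen, and C2 bears two hydrogens, one of them the former H3. S1 keeps its difluoromethyl group and now bears O3 as a doubly bonded oxygen, which has no hydrogen left.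

We have computed 38 reactions of this reaction's class ourselves and counted them into a card (a summary in numbers, counted over reactions of one class); as drawn, each of them is a syn addition of a sulfenic acid to an alkyne over five centres, giving the vinyl sulfoxide; all of them pair ethyne or a terminal alkyne with methanesulfenic acid or another sulfenic acid; in all they have 5 to 9 non-hydrogen atoms. From member to member of the card the group on the triple bond and the group on the sulfur of a sulfenic acid change. Electronic energies throughout, at ωB97M-V/def2-TZVP//B3LYP-D3(BJ)/def2-SVP in the gas phase; barriers are measured from the separated molecules. With 13.2 kcal/mol as their median, eight of ten of the card's barriers fall between 8.6 kcal/mol and 15.7 kcal/mol. The card checks itself: one member is left out and estimated by the median of the rest, and so each in turn; the mean miss is 1.9 kcal/mol, and for 61% of the members the estimate comes within two kcal/mol. The card's estimate for this reaction, made without it, comes to 13.1 kcal/mol. The calculation on this reaction itself puts the barrier at 15.4 kcal/mol. This reaction's barrier falls inside the span of eight of ten of the card's barriers. The estimate stands 2.3 kcal/mol too low, which is about as large as the 1.9 kcal/mol that the card errs by on the mean. At the saddle point, for C2-H3 the card's middle eight tenths run from 1.43 Å to 1.59 Å, the card's estimate is 1.46 Å, the calculated length 1.44 Å; for C5-S1 the card's middle eight tenths run from 2.32 Å to 2.42 Å, the card's estimate is 2.38 Å, the calculated length 2.36 Å; for O3-H3 the card's middle eight tenths run from 1.08 Å to 1.17 Å, the card's estimate is 1.15 Å, the calculated length 1.17 Å.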